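`C[C:1]#[CH:2].C1CCC([S:6][OH:9])C1>>C[C:1](=[CH2:2])[S@:6](C1CCCC1)=[O:9]`

`C[C:1]#[CH:2].c1coc([S:6][OH:9])c1>>C[C:1](=[CH2:2])[S@:6](c1ccco1)=[O:9]`

As drawn, from left to right, either reaction is a syn addition of a sulfenic acid to an alkyne over five centres, giving the vinyl sulfoxide.

One change separates the two structures: the group on S6, a cyclopentyl ring in the cyclopentyl member and a 2-furyl ring in the 2-furyl member. The cyclopentyl group is a saturated ring of five carbons. The 2-furyl group is a ring of five atoms, four carbons and one oxygen, attached through the carbon next to that ring oxygen.

The alkyne partner is the same molecule in both: a three-carbon chain with a methyl group on C1 and a terminal hydrogen on C2, and a triple bond joining C1 and C2. The other partner is the sulfenic acid, where S6 carries the group and O9, and H9 sits on O9.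

In both members, C2-H9 forms, C1-S6 forms and O9-H9 breaks. So H9 passes from O9 to C2, and S6 attaches to C1. The changed group stands directly on S6, an atom that gains a bond; its own bond to S6 is drawn alike on both sides.

Each product is a vinyl sulfoxide: C1 carries the methyl group and S6, C2 is a methylene end doubly bonded to C1, and S6 holds O9 as the sulfoxide oxygen.

The zero of both barriers is the separated molecules; each structure is the one optimised at B3LYP-D3(BJ)/def2-SVP, whatever the level of its energy; which barrier is the lower is said only for gaps over 1.0 kcal/mol; all barriers here are electronic energies in the gas phase.

The cyclopentyl member comes to a barrier of 13.9 kcal/mol at B3LYP/def2-SVP, the 2-furyl member to one of 17.2 kcal/mol; between the two lies a gap of 3.3 kcal/mol, the cyclopentyl member being the lower.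

At B3LYP-D3(BJ)/def2-SVP, the cyclopentyl member has a barrier of 7.5 kcal/mol and the 2-furyl member one of 10.8 kcal/mol; the gap is 3.3 kcal/mol, and the lower barrier is the cyclopentyl member's.

The barriers move by -6.4 kcal/mol for the cyclopentyl member and by -6.4 kcal/mol for the 2-furyl member between B3LYP/def2-SVP and B3LYP-D3(BJ)/def2-SVP; the gap, the 2-furyl member's barrier less the cyclopentyl member's, stays at +3.3 kcal/mol: unchanged to the tenth.

Taking the counted pairs of the class together, 212 pairs of 169 reactions, a barrier's move has a median size of 6.9 kcal/mol, a gap's move one of 0.5 kcal/mol, and eight of ten gaps move by no more than 1.2 kcal/mol; 98 of the pairs have a gap that is called at B3LYP/def2-SVP: at B3LYP-D3(BJ)/def2-SVP the order is kept in 79 of these, turned round in none and too close to call in 19; this pair is one of those counted.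

If a further pair of this class is in question, the gap at B3LYP/def2-SVP stands for the gap at B3LYP-D3(BJ)/def2-SVP, give or take 1.2 kcal/mol in eight cases of ten; a single barrier is another matter: its median move, 6.9 kcal/mol, is at least twice the gap's, 0.5 kcal/mol; what is counted is what the change of level does to a pair's gap, not the error of either level.

With 0.0 kcal/mol, the move of this pair's gap lies within the allowance of 1.2 kcal/mol; the cyclopentyl member has the lower barrier at B3LYP/def2-SVP and at B3LYP-D3(BJ)/def2-SVP alike: the order holds.

How often such an estimate holds was counted on some computed cases of the class; for further cases it may hold less often.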